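`O=[C:8]1[CH2:4][CH:2]=[C:5](c2ncco2)[C@H:6](c2ccccc2)[O:9]1`

A phenyl group sits on C6 and an oxazole ring, bonded through the carbon between its nitrogen and oxygen, sits on the neighbouring C5 in the reaction `O=[C:8]1[CH2:4][CH:2]=[C:5](c2ncco2)[C@H:6](c2ccccc2)[O:9]1>>O=[C:8]=[O:9].c1ccc(/[CH:6]=[C:5](/c2ncco2)[CH:2]=[CH2:4])cc1`. The step drawn here, read from left to right, is a retro-hetero-Diels-Alder loss of carbon dioxide from a 3,6-dihydro-2-pyranone to a diene. The reactant `O=[C:8]1[CH2:4][CH:2]=[C:5](c2ncco2)[C@H:6](c2ccccc2)[O:9]1` is a six-membered cyclic ester with one carbon-carbon double bond in its ring. That ring runs from the carbonyl carbon C8 through the methylene carbon C4, the alkene carbons C2 and C5, and the benzylic carbon C6 to the ester oxygen O9, which closes back onto C8. C6 also carries one hydrogen and is the one stereocentre as drawn. The product side holds two molecules: carbon dioxide `O=[C:8]=[O:9]`, built from C8, O9 and the carbonyl oxygen, and the diene `[CH2:4]=[CH:2]/[C:5](=[CH:6]\c1ccccc1)c1ncco1`. Two bonds break, C4-C8 and C6-O9, and the ring opens at both. The product side has no bond between atoms that were unbonded in the reactant. C4-C2 rises to a double bond, which gives a terminal methylene at C4. C5-C6 rises to a double bond as well, and C2-C5 drops to a single bond. O9-C8 rises to a double bond, which gives C8 two double bonds to oxygen. C6 is an alkene carbon on the product side, and across C5-C6 the phenyl group stands trans to the oxazole ring and cis to the vinyl group made of C2 and C4. Energies, geometries and harmonic frequencies alike come from B3LYP-D3(BJ)/def2-SVP, gas phase; each reaction energy is the difference between the separate, relaxed molecules of the two sides: what the product side has, less what the reactant side has; the class is one in which one molecule becomes two; free energies are for ideal gases at 298.15 K, each species at 1 atm. This step has an electronic reaction energy of 3.7 kcal/mol; in free energy it stands at -10.9 kcal/mol: a correction of -14.6 kcal/mol. The entropy term alone comes to -12.4 kcal/mol: two molecules move and turn freely where one did, and what was vibration is now free motion; beside the entropy term stands -2.2 kcal/mol of zero-point energy and thermal enthalpy. Over 8,144 computed steps of every class in which one molecule becomes two (up to 24 non-hydrogen atoms), the corrections have their median at -15.1 kcal/mol; -17.1 kcal/mol to -13.3 kcal/mol holds four in five; for a similar step of a class not counted here: take 15.1 kcal/mol off its electronic reaction energy; margin 2.0 kcal/mol. The margin is too narrow for some kinds of splitting, though, which take off about 18 kcal/mol. Within the class, over 492 counted steps, the correction has its median at -14.5 kcal/mol; -15.2 kcal/mol to -13.7 kcal/mol holds four of five; this step's own correction lies inside that range. To estimate the reaction energy in free energy of a further step of this class, take 14.5 kcal/mol off its electronic reaction energy and allow 0.8 kcal/mol, as far as that range reaches from the median; such a margin covers the correction alone and says nothing of how accurate either reaction energy is. For this step the count of molecules alone leads to -11.4 kcal/mol, the calculation to -10.9 kcal/mol: a gap of 0.5 kcal/mol, inside the count's margin of 2.0 kcal/mol. By the class's median, 3.7 kcal/mol less 14.5 kcal/mol, the estimate for this step is -10.8 kcal/mol: a gap of 0.1 kcal/mol to the computed -10.9 kcal/mol, inside the class's margin of 0.8 kcal/mol; on this step the class's rule is the closer of the two.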